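Which bonds have to be made and broken in `CC[S@:9](=O)c1cccc(F)c1.C[C:7](=[O:2])[O:4][OH:1]>>CC[S@:9](=O)(c1cccc(F)c1)=[O:1].C[C:7]([OH:2])=[O:4]`? Two bonds form, S9-O1 and H1-O2, and two break, O1-H1 and O1-O4.

On the left, S9 carries an ethyl group, a fluorinated benzene ring and one oxygen. O1 stands between O4 and H1, and O4 is joined to C7, which carries a methyl group and is double-bonded to O2. On the right, O1 sits on S9, which now carries two oxygens beside its ethyl group and its ring. H1 has passed from O1 to O2. In the same step, C7-O2 drops to a single bond and O4-C7 rises to a double bond.

As drawn, from left to right, this step is an oxidation of a sulfoxide to a sulfone by a peracid.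

How high is the barrier to this exchange of partners, and how far does the number differ from level to level? Where do the structures behind those numbers come from? The saddle point and the minima on both sides were optimised at B3LYP-D3(BJ)/def2-SVP. Every other level named below is a single point on those geometries. For the energies, the level is B3LYP-D3(BJ)/def2-SVP in the gas phase and the energies are given in electronic energy, unless something else is named; a barrier is counted from the separated molecules.

What does leaving the geometry's own level do to the barrier? Take the other levels one at a time, in the alphabetical order of their names. The first of them has the basis set of the geometry's own level. Set against B3LYP-D3(BJ)/def2-SVP, B3LYP/def2-SVP//B3LYP-D3(BJ)/def2-SVP raises the barrier, counted from the separated molecules, by 4.4 kcal/mol, both in electronic energy in the gas phase.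

The next two levels each bring a basis set of their own. Set against B3LYP-D3(BJ)/def2-SVP, M06-2X/6-311+G(d,p)//B3LYP-D3(BJ)/def2-SVP raises the barrier, counted from the separated molecules, by 14.6 kcal/mol, both in electronic energy in the gas phase. Set against B3LYP-D3(BJ)/def2-SVP, ωB97M-V/def2-TZVP//B3LYP-D3(BJ)/def2-SVP raises the barrier, counted from the separated molecules, by 12.3 kcal/mol, both in electronic energy in the gas phase.

The last level has the basis set of the geometry's own level again. Set against B3LYP-D3(BJ)/def2-SVP, ωB97X-D/def2-SVP//B3LYP-D3(BJ)/def2-SVP raises the barrier, counted from the separated molecules, by 11.0 kcal/mol, both in electronic energy in the gas phase.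

With the shifts settled, how high is the barrier itself at each level? The barrier in electronic energy above the separated molecules in the gas phase, always with the saddle point and the minima on both sides as optimised at B3LYP-D3(BJ)/def2-SVP, comes to 5.5 kcal/mol at B3LYP-D3(BJ)/def2-SVP, 9.9 kcal/mol at B3LYP/def2-SVP, 20.1 kcal/mol at M06-2X/6-311+G(d,p), 17.8 kcal/mol at ωB97M-V/def2-TZVP and 16.5 kcal/mol at ωB97X-D/def2-SVP.

How far apart do the two sides of the reaction lie? The calculation arrives at a reaction energy in electronic energy between the separate, relaxed molecules of the two sides at B3LYP-D3(BJ)/def2-SVP in the gas phase that comes to -52.2 kcal/mol. Next comes a reaction energy in electronic energy between the separate, relaxed molecules of the two sides at B3LYP/def2-SVP//B3LYP-D3(BJ)/def2-SVP in the gas phase that comes to -51.2 kcal/mol. The step then shows a reaction energy in electronic energy between the separate, relaxed molecules of the two sides at M06-2X/6-311+G(d,p)//B3LYP-D3(BJ)/def2-SVP in the gas phase that comes to -55.7 kcal/mol. After that stands a reaction energy in electronic energy between the separate, relaxed molecules of the two sides at ωB97M-V/def2-TZVP//B3LYP-D3(BJ)/def2-SVP in the gas phase that comes to -69.8 kcal/mol. The last entry is a reaction energy in electronic energy between the separate, relaxed molecules of the two sides at ωB97X-D/def2-SVP//B3LYP-D3(BJ)/def2-SVP in the gas phase that comes to -56.0 kcal/mol.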